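The question is which bonds change in the step `C[SiH:6](C)[CH2:9][C:5](C1CCC1)=[O:4]>>C[SiH:6](C)[O:4][C:5](C1CCC1)=[CH2:9]`, what sits at its reacting atoms, and what barrier the calculation gives for it. Si6 bears two methyl groups and one hydrogen, and its fourth bond goes to C9. C9 is a methylene carbon with two hydrogens, and its other bond goes to C5. C5 is the carbonyl carbon of a ketone: it holds a double bond to O4 and a single bond to a cyclobutyl group, and it bears no hydrogen. That ring has four carbon atoms, and none of them carries a label. O4 is the carbonyl oxygen, bonded to C5 alone. Read along the chain, the labelled atoms run Si6, C9, C5, O4, with silicon and oxygen at its two ends. Neither structure as drawn carries a formal charge. As drawn, from left to right, this step is a 1,3-shift of a silyl group from carbon to oxygen.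

One bond forms and one breaks. The Si6-C9 bond breaks, and the new Si6-O4 bond forms. C9-C5 rises to a double bond, and C5-O4 drops to a single bond. The product is a silyl enol ether: O4 now bears Si6 as well as C5, and C9 is a methylene end doubly bonded to C5. Si6 keeps its two methyl groups and its hydrogen, C5 keeps its cyclobutyl group, and C9 keeps both of its hydrogens. The two molecules are isomers, with the same atoms on both sides of the arrow.

Barriers from the reactant at its lowest located minimum, in electronic energy, in the gas phase, on geometries optimised at B3LYP-D3(BJ)/def2-SVP. -1.5 kcal/mol: by so much this step's barrier moves from B3LYP-D3(BJ)/def2-SVP, 34.3 kcal/mol, to B3LYP-D3(BJ)/def2-TZVP, 32.8 kcal/mol. Its class, 118 steps computed alike, has a median of -1.6 kcal/mol for that change, with eight of ten from -2.1 kcal/mol to -1.2 kcal/mol: this step lies inside that span. In eight of ten or more of these steps the class's median, added to the barrier at B3LYP-D3(BJ)/def2-SVP, gave the barrier at B3LYP-D3(BJ)/def2-TZVP to within 0.5 kcal/mol: on a next step of the class computed alike allow for that much. For this step the sum is 32.7 kcal/mol and the barrier at B3LYP-D3(BJ)/def2-TZVP 32.8 kcal/mol: 0.1 kcal/mol apart, within the allowance; taken as it is, the barrier at B3LYP-D3(BJ)/def2-SVP misses that at B3LYP-D3(BJ)/def2-TZVP by 1.5 kcal/mol; this step is itself among the 118 steps counted.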